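`CC(C)(C)O[C:5]1=[CH:2][C:4](=O)[C@@H:7]1C#N`

Look at what sits on the reacting atoms: a tert-butoxy group on C5, bound through its oxygen, a cyano group and a hydrogen on C7, a carbonyl oxygen on C4, and a hydrogen on C2. You have the step in front of you as `CC(C)(C)O[C:5]1=[CH:2][C:4](=O)[C@@H:7]1C#N>>CC(C)(C)O/[C:5]([CH:2]=[C:4]=O)=[CH:7]/C#N`. The step drawn here, read from left to right, is an electrocyclic ring opening of a cyclobutenone to a vinylketene.

What is the molecule on the left? It is a four-membered carbocycle, with a ketone carbonyl and one carbon-carbon double bond in the ring. C7 is its drawn stereocentre, with four different partners. And the molecule on the right? It is an open chain, with the ketene oxygen at one end and the cyano group at the other, and the tert-butoxy group on the inner carbon C5. Which bond is gone? C4-C7 breaks, and the ring with it. Where do the double bonds stand now? C5-C7 rises to a double bond, which leaves C7 with no stereocentre. C2-C5 drops to a single bond. C4-C2 rises to a double bond, and you can see C4 now doubly bound on both sides, to C2 and to its oxygen.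

The two levels differ in how the energy is computed, not in the structures: the geometries are those of B3LYP-D3(BJ)/def2-SVP; by reaction energy is meant the difference between the minima at the two ends of the path; the energies are electronic, in the gas phase. From B3LYP-D3(BJ)/def2-SVP to B3LYP-D3(BJ)/def2-TZVP this step's reaction energy goes from -0.8 kcal/mol to -2.2 kcal/mol, a shift of -1.4 kcal/mol. Over 127 counted steps of this class, the median shift is -1.7 kcal/mol and eight of ten fall between -2.2 kcal/mol and -1.0 kcal/mol; this step is among those counted and lies inside that span. With a further step of this class in hand, the estimate of the reaction energy at B3LYP-D3(BJ)/def2-TZVP is the value at B3LYP-D3(BJ)/def2-SVP less 1.7 kcal/mol; 0.7 kcal/mol is the margin (how far that span reaches from its median); such a margin covers the move from one level to the other and says nothing of the error left at the second. For this step the rule yields -0.8 kcal/mol less 1.7 kcal/mol, that is -2.5 kcal/mol; at B3LYP-D3(BJ)/def2-TZVP the calculation gives -2.2 kcal/mol; the difference, 0.3 kcal/mol, is inside the margin. On the same geometries the more reliable ωB97M-V/def2-TZVP gives this step a reaction energy of +2.2 kcal/mol. Whether the step is uphill or downhill therefore depends on the level.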